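I start with what is drawn: `C[N+:8](C)([CH2:3][C:9](C(F)(F)C(F)(F)F)=[CH2:4])[O-:2]>>C[N:8](C)[O:2][CH2:4][C:9](C(F)(F)C(F)(F)F)=[CH2:3]`. N8 carries two methyl groups, the methylene carbon C3 and the oxygen O2. N8 has the formal positive charge and O2 the formal negative one. C3 is joined to C9. C9 carries a pentafluoroethyl group and a double bond to the methylene end C4. So O2 and C4 are the two ends that must meet. C4-O2 forms. C3-N8 breaks. C9-C3 rises to a double bond. C4-C9 drops to a single bond. The two methyl groups stay on N8, and the pentafluoroethyl group stays on C9.

The step drawn here, read from left to right, is a [2,3]-Meisenheimer rearrangement of an allylic amine oxide.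

I fix the structures now. The saddle point and the minima on both sides were optimised at B3LYP-D3(BJ)/def2-SVP. Every other level is a single point on those geometries. How high is the barrier at each level? What is the reaction energy at each? How far does each barrier lie from the one at the geometry's own level?

Here the level is B3LYP-D3(BJ)/def2-SVP in the gas phase, energies are told in electronic energy and a barrier is measured from the reactant at its lowest located minimum, save where something else is named. I begin at home, where the calculation has a barrier of 9.5 kcal/mol at B3LYP-D3(BJ)/def2-SVP in the gas phase, in electronic energy, above the reactant at its lowest located minimum. I swap the basis set and get a barrier of 10.8 kcal/mol at B3LYP-D3(BJ)/6-31G(d)//B3LYP-D3(BJ)/def2-SVP in the gas phase, in electronic energy, above the reactant at its lowest located minimum. The next level on my list uses that basis set too and gives a barrier of 10.9 kcal/mol at B3LYP/6-31G(d)//B3LYP-D3(BJ)/def2-SVP in the gas phase, in electronic energy, above the reactant at its lowest located minimum. Back on the home basis set, I take another functional and find a barrier of 11.7 kcal/mol at PBE0-D3(BJ)/def2-SVP//B3LYP-D3(BJ)/def2-SVP in the gas phase, in electronic energy, above the reactant at its lowest located minimum. One more functional on that basis set brings a barrier of 14.7 kcal/mol at ωB97X-D/def2-SVP//B3LYP-D3(BJ)/def2-SVP in the gas phase, in electronic energy, above the reactant at its lowest located minimum. Then comes a level with its own functional and its own basis set, and I have a barrier of 19.9 kcal/mol at M06-2X/6-311+G(d,p)//B3LYP-D3(BJ)/def2-SVP in the gas phase, in electronic energy, above the reactant at its lowest located minimum.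

Now the product end of the step. At home I find a -15.0 kcal/mol reaction energy at B3LYP-D3(BJ)/def2-SVP in the gas phase, in electronic energy, between the reactant and the product, each at its lowest located minimum. The swapped basis set gives a -14.2 kcal/mol reaction energy at B3LYP-D3(BJ)/6-31G(d)//B3LYP-D3(BJ)/def2-SVP in the gas phase, in electronic energy, between the reactant and the product, each at its lowest located minimum. Its neighbour on my list gives a -16.4 kcal/mol reaction energy at B3LYP/6-31G(d)//B3LYP-D3(BJ)/def2-SVP in the gas phase, in electronic energy, between the reactant and the product, each at its lowest located minimum. The next single point carries a -14.4 kcal/mol reaction energy at PBE0-D3(BJ)/def2-SVP//B3LYP-D3(BJ)/def2-SVP in the gas phase, in electronic energy, between the reactant and the product, each at its lowest located minimum. After it I note a -15.6 kcal/mol reaction energy at ωB97X-D/def2-SVP//B3LYP-D3(BJ)/def2-SVP in the gas phase, in electronic energy, between the reactant and the product, each at its lowest located minimum. The remaining level has a -10.8 kcal/mol reaction energy at M06-2X/6-311+G(d,p)//B3LYP-D3(BJ)/def2-SVP in the gas phase, in electronic energy, between the reactant and the product, each at its lowest located minimum.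

Back to the barriers, one level at a time, in the same order. I start with the swapped basis set: with B3LYP-D3(BJ)/def2-SVP as the reference, B3LYP-D3(BJ)/6-31G(d)//B3LYP-D3(BJ)/def2-SVP gives a barrier, counted from the reactant at its lowest located minimum, that is 1.3 kcal/mol higher, in electronic energy in the gas phase. For its neighbour on my list, with B3LYP-D3(BJ)/def2-SVP as the reference, B3LYP/6-31G(d)//B3LYP-D3(BJ)/def2-SVP gives a barrier, counted from the reactant at its lowest located minimum, that is 1.4 kcal/mol higher, in electronic energy in the gas phase. I return to the home basis set. There, with B3LYP-D3(BJ)/def2-SVP as the reference, PBE0-D3(BJ)/def2-SVP//B3LYP-D3(BJ)/def2-SVP gives a barrier, counted from the reactant at its lowest located minimum, that is 2.2 kcal/mol higher, in electronic energy in the gas phase. Next, with B3LYP-D3(BJ)/def2-SVP as the reference, ωB97X-D/def2-SVP//B3LYP-D3(BJ)/def2-SVP gives a barrier, counted from the reactant at its lowest located minimum, that is 5.2 kcal/mol higher, in electronic energy in the gas phase. I write down the remaining level: with B3LYP-D3(BJ)/def2-SVP as the reference, M06-2X/6-311+G(d,p)//B3LYP-D3(BJ)/def2-SVP gives a barrier, counted from the reactant at its lowest located minimum, that is 10.4 kcal/mol higher, in electronic energy in the gas phase.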